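Look at what sits around the reacting atoms in `COC[C@@]1(C)C[C@@H:8]2[CH:6]=[N:7][C@@:5]1(C)[N:4]=[N:3]2`. C5 carries a methyl group, and beside it stands a ring carbon bearing a methyl and a methoxymethyl group. C8 carries one hydrogen and is bonded to a methylene group. C5 and C8 are joined by the azo unit of N3 and N4, by the imine unit of C6 and N7, and by the two-carbon chain with those substituents.

What has to happen? C5-N4 and N3-C8 break. C8-C6 and C5-N7 each rise to a double bond, N3-N4 rises to a triple bond, and C6-N7 drops to a single bond. You are left with `COC[C@@]1(C)CC=CN=C1C` and `N#N`.

How high should the climb be? The forecaster reasoned that the heteroatom-rich ring would bring the barrier below that of azo extrusions from carbocyclic bicycles. It assumed that the groups on the neighbouring carbon would lower the barrier further. And the reaction energy? The forecaster argued that the triple bond of dinitrogen and the conjugation in the product should make the step very downhill.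

Now to the calculation. What follows is electronic energy at ωB97M-V/def2-TZVP on geometries from B3LYP-D3(BJ)/def2-SVP in the gas phase wherever nothing else is named, with each barrier counted from the reactant at its lowest located minimum. For this saddle point you get a barrier of 10.4 kcal/mol in electronic energy above the reactant at its lowest located minimum at ωB97M-V/def2-TZVP//B3LYP-D3(BJ)/def2-SVP in the gas phase. The blind forecast of 27.0 kcal/mol for the barrier in electronic energy above the reactant at its lowest located minimum at ωB97M-V/def2-TZVP//B3LYP-D3(BJ)/def2-SVP in the gas phase lies 16.6 kcal/mol over the calculated value.

What happens once zero-point energy enters? You arrive at a barrier of 8.6 kcal/mol in electronic energy with zero-point energy above the reactant at its lowest located minimum at ωB97M-V/def2-TZVP//B3LYP-D3(BJ)/def2-SVP in the gas phase. Enthalpy comes next, with a barrier of 8.8 kcal/mol in enthalpy above the reactant at its lowest located minimum at ωB97M-V/def2-TZVP//B3LYP-D3(BJ)/def2-SVP in the gas phase. And free energy? The harmonic treatment brings a barrier of 8.4 kcal/mol in free energy (harmonic, 1 atm) above the reactant at its lowest located minimum at ωB97M-V/def2-TZVP//B3LYP-D3(BJ)/def2-SVP in the gas phase. The treatment of the low modes comes next, with a barrier of 8.4 kcal/mol in free energy (low modes after Grimme, 1 atm) above the reactant at its lowest located minimum at ωB97M-V/def2-TZVP//B3LYP-D3(BJ)/def2-SVP in the gas phase. A standard state is the fixed concentration of each dissolved species to which a free energy is referred. With that reference in place, the calculation has a barrier of 8.4 kcal/mol in free energy (low modes after Grimme, 1 M) above the reactant at its lowest located minimum at ωB97M-V/def2-TZVP//B3LYP-D3(BJ)/def2-SVP in the gas phase.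

From where do you count? Take the other starting point and you get a barrier of 10.4 kcal/mol in electronic energy above the minimum at the reactant end of the path at ωB97M-V/def2-TZVP//B3LYP-D3(BJ)/def2-SVP in the gas phase.

Finally, the two ends of the step: the calculation places them at a -35.4 kcal/mol reaction energy in electronic energy between the separate, relaxed molecules of the two sides at ωB97M-V/def2-TZVP//B3LYP-D3(BJ)/def2-SVP in the gas phase. The blind forecast of -48.0 kcal/mol for the reaction energy in electronic energy between the separate, relaxed molecules of the two sides at ωB97M-V/def2-TZVP//B3LYP-D3(BJ)/def2-SVP in the gas phase lies 12.6 kcal/mol under the calculated value.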